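`FC(F)(F)[C:2]1=[C:9](c2ccccc2)[O:1][C:7](=[O:4])[C:8]1=[O:10]`

A trifluoromethyl group sits on C2 and a phenyl group on C9 in the reactant, and these two carbons share the one carbon-carbon double bond of its five-membered ring. C2 is also bonded to C8, a ring carbonyl carbon bearing O10. C8 is bonded to C7, a second carbonyl carbon bearing O4, and C7 is bonded to the ring oxygen O1, which links back to C9. The step as drawn is `FC(F)(F)[C:2]1=[C:9](c2ccccc2)[O:1][C:7](=[O:4])[C:8]1=[O:10]>>[O+:4]#[C-:7].FC(F)(F)[C:2]([C:9](c1ccccc1)=[O:1])=[C:8]=[O:10]`. One molecule gives two. On the right the ring is gone, and C7 and O4 stand apart as carbon monoxide, `[C-:7]#[O+:4]`, drawn with a formal negative charge on C7 and a formal positive charge on O4. Two bonds have to break to set C7 free: O1-C7, which joins it to the ring oxygen, and C7-C8, which joins it to the neighbouring carbonyl carbon. No new bond forms, and C7-O4 rises to a triple bond as drawn. Each broken bond leaves an open valence on an atom of the remaining chain, and the drawn product shows how each is used. O1 keeps C9 as its one neighbour, and O1-C9 rises to a double bond, with C9 as a ketone carbon that still bears the phenyl group. C8 keeps C2 and O10, and C8-C2 rises to a double bond, with C8 as the middle carbon of a ketene unit. C2-C9 drops to a single bond. Both substituents are carried over unaltered into `[O:10]=[C:8]=[C:2]([C:9](=[O:1])c1ccccc1)C(F)(F)F`, a ketene whose C2 bears a trifluoromethyl group and a benzoyl group. The ring opening and the departure of carbon monoxide are written as one step, with a single saddle point between the reactant and the two products. The height of that saddle point is the next question. Energies are electronic, at B3LYP-D3(BJ)/def2-SVP; the barrier is counted from the minimum at the reactant end of the path; each number in a solvent rests on single points at the gas-phase geometries and is set against the gas phase; 0.5 kcal/mol or less counts as about the same. For this fragmentation the calculation gives a barrier of 32.1 kcal/mol in the gas phase. For acetonitrile, the conductor-like model raises the barrier by 3.3 kcal/mol; SMD raises it by 4.6 kcal/mol. For toluene, the conductor-like model raises the barrier by 1.8 kcal/mol; SMD raises it by 2.9 kcal/mol. Of the two solvents in the conductor-like model, acetonitrile gives the higher barrier, by 1.5 kcal/mol. The charges are IAO charges. The labelled atoms are the ring atoms C2, C9, O1, C7 and C8 and the carbonyl oxygens O4 and O10, and at them O1-C7 and C7-C8 break, O1-C9 and C8-C2 rise to double bonds, C2-C9 drops to a single bond, and C7-O4 rises to a triple bond. The labelled atoms bear about as much charge, whatever its sign, at the transition state as at the reactant end of the path. In every 100 steps computed alike whose labelled atoms bear about as much charge, signs aside, at the transition state, acetonitrile in the conductor-like model lowers the barrier in 46, raises it in 18 and leaves it about the same in 36: this step belongs to the 18 with the higher barrier; in SMD acetonitrile raises this step's barrier.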